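The ring in which the bonds change has five atoms at the saddle point, and all five can be picked out of the reaction as drawn: `C/[C:3](C1OCCO1)=[S+:6]\[O-:7].FC(F)(F)[C:4]#[CH:1]>>C[C@@:3]1(C2OCCO2)[S:6][O:7][CH:1]=[C:4]1C(F)(F)F`. The step drawn here, read from left to right, is a 1,3-dipolar cycloaddition of a sulfine (a thiocarbonyl oxide) to an alkyne. Three of the five atoms, C3, S6 and O7, come from the sulfine `C/C(=[S+]\[O-])C1OCCO1`; the other two, C4 and C1, come from the alkyne `C#CC(F)(F)F`.

In the sulfine, C3 is double-bonded to S6, and S6 is single-bonded to O7. The drawing puts a formal positive charge on S6 and a formal negative charge on O7. C3 carries two groups besides S6. One is a methyl group. The other is a dioxolane ring, joined to C3 through the carbon that stands between its two oxygens. This substituent ring has five atoms of its own, two oxygens and three carbons, and it comes through the reaction as drawn unchanged.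

In the alkyne, C4 and C1 are joined by a triple bond. C4 bears the trifluoromethyl group, and C1 bears a hydrogen. The two ends of the triple bond are therefore different, and the drawing says which end goes where.

Two bonds form. C3-C4 joins the substituted carbon of the sulfine to the alkyne carbon that bears the trifluoromethyl group. O7-C1 joins the oxygen of the sulfine to the alkyne carbon that bears the hydrogen. C3-S6 drops to a single bond. C4-C1 goes from a triple bond to a double bond. S6-O7 is drawn as a single bond on both sides of the arrow. No bond breaks in the drawing.

The product is `C[C@@:3]1(C2OCCO2)[S:6][O:7][CH:1]=[C:4]1C(F)(F)F`, a neutral five-membered ring that runs from C3 to S6, to O7, to C1, to C4 and back to C3. The formal charges of the sulfine are gone from the drawing. C3 now holds four different neighbours: the methyl group, the dioxolane ring, S6 and C4. The drawing marks it as a stereocentre. C4 keeps the trifluoromethyl group, C1 keeps its hydrogen, and the double bond of the new ring lies between them.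

How far along their path have C3-C4 and O7-C1 come at the saddle point, and where does that place this step among its like?

A bond's progress is the share made of its change in Wiberg bond order from end to end of the path; the energies, electronic, in the gas phase, at B3LYP-D3(BJ)/def2-SVP, count from the complex of the two partners. This step's barrier is 18.3 kcal/mol and its reaction energy -63.3 kcal/mol. At the saddle point C3-C4 measures 2.36 Å (bond order 0.28) and O7-C1 measures 2.01 Å (bond order 0.37). At the saddle point the two forming bonds have come 30% of their way on the mean; its class, 405 steps computed alike, has a median of 30%, with eight of ten from 28% to 31%: this step lies at that median. Halved at the median of their reaction energies, -57.5 kcal/mol, these steps show a median of 29% at the saddle points of the more downhill half and of 30% in the other half: within a point of each other: in this class the two halves do not part; this step is of the more downhill half. Three classes computed alike, in the order of their median reaction energies, each with that median and with the median of how far the bonds have come at its saddle points: this step's own class, 405 steps: -57.5 kcal/mol, 30%; 36 steps of the kind a transfer of two hydrogens from an amine borane to an imine: -19.1 kcal/mol, 38%; 46 steps of the kind a 1,3-shift of a silyl group from nitrogen to oxygen: +9.2 kcal/mol, 51%. On a next step of this step's class allow for 2 points to either side of the class's median: eight of ten or more of its steps lie within that. Oxidised sulfur needs a larger basis than def2-SVP. On the same geometries the more reliable ωB97M-V/def2-TZVP gives this step a barrier of 25.9 kcal/mol and a reaction energy of -54.1 kcal/mol. At ωB97M-V/def2-TZVP the median reaction energy for this step's class would be about -50 kcal/mol in place of -57.5 kcal/mol.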